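Look at this step with me: `COC(OC)[C:10](=[C:8]=[O:2])[C:9](C)=[O:4].CO[C:3]#[CH:6]>>COC(OC)[c:10]1[c:8](=[O:2])[cH:6][c:3](OC)[o:4][c:9]1C`. What comes to a forecaster's mind on seeing it? The forecaster thought that the chain from O4 through C9 and C10 to C8 would act as a four-atom unit, with C3 and C6 as the two atoms it would meet.

The step drawn here, read from left to right, is a [4+2] cycloaddition of an alpha-oxoketene with an alkyne to a 4H-pyran-4-one. Partner A is `COC(OC)[C:10](=[C:8]=[O:2])[C:9](C)=[O:4]`, which bears O2, O4, C8, C9 and C10, and partner B is `[CH:6]#[C:3]OC`, which bears C3 and C6. You can read the essentials straight off the drawing. O4-C3 and C8-C6 are the new bonds. C9 bears the methyl group, C10 the dimethoxymethyl group, C3 the methoxy group and C6 a hydrogen. The product holds a six-membered ring.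

Which end closes first? The forecaster reasoned that both bonds would close in one event, and that the event would be strongly asynchronous. The forecaster judged C8 to be the electrophilic site of partner A. It reasoned that the methoxy group on C3 should push electron density onto C6. The forecaster concluded that C6 and C8 should pair naturally and that C8-C6 should run ahead. O4-C3 was expected to lag and stay very long. The forecaster argued that this matched pair on a reactive ketene should ease the climb from the complex. It reasoned that both partners should stay close to their reactant forms at the transition state, and that the transition state would be early.

Now open the calculation. The saddle point carries a single imaginary frequency of 296i cm-1. What about the carbon-carbon contact? At the transition state you find C8-C6 at 2.04 Å at the transition state, and the forecast of 2.15 Å for C8-C6 was 0.11 Å too long, which counts as a hit. Follow this bond along the path and you arrive at C8-C6 at 1.46 Å at the product end of the path. And the carbon-oxygen contact? The same transition state gives you O4-C3 at 2.56 Å at the transition state. The forecast of 2.75 Å for O4-C3 was 0.19 Å too long. The closed ring then has O4-C3 at 1.35 Å at the product end of the path.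

Distances need a second measure beside them. The charges are IAO charges and the bond orders are of Wiberg's kind, in the IAO basis, at B3LYP-D3(BJ)/def2-SVP. How far have the two bonds come, then? Read off the transition state and you see a bond order of 0.36 for C8-C6 at the transition state beside a bond order of 0.04 for O4-C3. C8-C6 has made 32% of its change in bond order, and O4-C3 has made 4% of its change in bond order. The two forming bonds have made 18% of their change in bond order on average. On the position along the path, the blind forecast that the transition state would be early holds: this is an early transition state. What moves in the imaginary mode? Of the stretching of the two forming bonds in the imaginary mode, C8-C6 makes up 91%. Along the path the bonds change in one stage.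

Now the orbitals. Which pairing lies closer? The gap from the HOMO of partner B to the LUMO of partner A at B3LYP-D3(BJ)/def2-SVP, 5.3 eV, is smaller than the gap from the HOMO of partner A to the LUMO of partner B at B3LYP-D3(BJ)/def2-SVP, 8.2 eV. How much charge has moved by then? Partner A has taken up 0.25 e of charge at the transition state, and partner B has given up 0.25 e of charge at the transition state.

Energies come next, and you need their ground rules. Barriers are counted from the complex of the two partners; unless something else is named they are given in electronic energy, in the gas phase, at ωB97M-V/def2-TZVP//B3LYP-D3(BJ)/def2-SVP. What does reaching this geometry cost? The electronic distortion energy of partner A at B3LYP-D3(BJ)/def2-SVP in the gas phase, 18.0 kcal/mol, is larger than that of partner B, 6.6 kcal/mol. Against that cost stands an electronic interaction energy of -18.4 kcal/mol between the two distorted partners at the transition state at B3LYP-D3(BJ)/def2-SVP in the gas phase. Across the whole step the calculation gives a -57.2 kcal/mol reaction energy in electronic energy between the minima at the two ends of the path at ωB97M-V/def2-TZVP//B3LYP-D3(BJ)/def2-SVP in the gas phase. How high is the climb, finally? On the geometries optimised at B3LYP-D3(BJ)/def2-SVP, the saddle point's and those of the minima on both sides, the barrier in electronic energy above the complex of the two partners in the gas phase comes to 15.5 kcal/mol at B3LYP-D3(BJ)/def2-SVP, 16.7 kcal/mol at B3LYP-D3(BJ)/def2-TZVP, 15.1 kcal/mol at PBE0-D3(BJ)/def2-TZVP, 20.8 kcal/mol at ωB97X-D/def2-TZVP and 20.2 kcal/mol at ωB97M-V/def2-TZVP. The blind forecast of 12.0 kcal/mol for the barrier in electronic energy above the complex of the two partners at ωB97M-V/def2-TZVP//B3LYP-D3(BJ)/def2-SVP in the gas phase was 8.2 kcal/mol too low.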